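`O=[N+]([O-])/[CH:5]=[CH:7]/[CH:4]=[CH2:1].N#C/[CH:8]=[CH:9]\C#N`

Let us draw the ring in which the bonds change: C1, C4, C7, C5, C9 and C8, six atoms, closed at an endo transition state. Four of them come from the nitrodiene `O=[N+]([O-])/[CH:5]=[CH:7]/[CH:4]=[CH2:1]`, whose nitro group stands on C5 while C1 is a plain methylene end. The other two come from the dinitrile `N#C/[CH:8]=[CH:9]\C#N`, with one cyano group on C8 and one on C9. Reading round the ring, C1-C8 forms and C5-C9 forms. C4-C7 rises to a double bond. C1-C4 drops to a single bond, C7-C5 drops to a single bond, and C8-C9 drops to a single bond. What we end up with is the cyclohexene `N#C[C@@H]1[C@H]([N+](=O)[O-])C=CC[C@@H]1C#N`, carrying the nitro group and both cyano groups on three neighbouring ring carbons.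

That much we read off the drawing. Now we want a height for this saddle point, and here we have to slow down. How high is the barrier? And does one saddle point have one barrier, or does the number depend on how we ask for it?

Before any value goes on the board we fix our convention: the level is ωB97M-V/def2-TZVP//B3LYP-D3(BJ)/def2-SVP in the gas phase and the energies are given in electronic energy, unless something else is named; a barrier is counted from the separated molecules. With that agreed, we write down a barrier in electronic energy above the separated molecules at ωB97M-V/def2-TZVP//B3LYP-D3(BJ)/def2-SVP in the gas phase that comes to 20.3 kcal/mol.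

Now we keep the geometries as they are and change only the level at which the energy is taken. What does each one give for the same climb? Side by side, the barrier in electronic energy above the separated molecules in the gas phase, always with the saddle point and the minima on both sides as optimised at B3LYP-D3(BJ)/def2-SVP, comes to 14.3 kcal/mol at B3LYP-D3(BJ)/def2-SVP, 14.1 kcal/mol at B3LYP-D3(BJ)/6-31G(d), 18.3 kcal/mol at B3LYP-D3(BJ)/def2-TZVP, 16.2 kcal/mol at M06-2X/6-31G(d) and 20.3 kcal/mol at ωB97M-V/def2-TZVP.

We can also set each one against the level that the geometries came from. For the other small basis, in electronic energy in the gas phase, the change from B3LYP-D3(BJ)/def2-SVP to B3LYP-D3(BJ)/6-31G(d)//B3LYP-D3(BJ)/def2-SVP moves the barrier, counted from the separated molecules, by 0.2 kcal/mol, which counts as about the same. With the same functional carried on, in electronic energy in the gas phase, the change from B3LYP-D3(BJ)/def2-SVP to B3LYP-D3(BJ)/def2-TZVP//B3LYP-D3(BJ)/def2-SVP raises the barrier, counted from the separated molecules, by 4.0 kcal/mol. And for the remaining functional, in electronic energy in the gas phase, the change from B3LYP-D3(BJ)/def2-SVP to M06-2X/6-31G(d)//B3LYP-D3(BJ)/def2-SVP raises the barrier, counted from the separated molecules, by 1.9 kcal/mol.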